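In `CC(N)[NH:5][C:2](=O)O.C=[CH:1]C>>C=[C:1](C)[C:2](=O)O.CC(N)[NH2:5]`, a carboxyl group sits on N5 of the left-hand molecule and a methyl group sits on C1 of its partner. A carbon-carbon bond forms, a hydrogen-nitrogen bond forms, a carbon-hydrogen bond breaks and a carbon-nitrogen bond breaks: this pattern the step shares with the other members of its class, steps that start from two molecules, all from a public data set, all recomputed alike. Of a structure only the changing bonds, and which of them have an atom in common, decide on membership; 10 non-hydrogen atoms is the largest member's size.

What are the two molecules? The one that holds N5 is a carbamic acid: C2 bears a carbonyl oxygen and a hydroxyl group and is bonded to N5. N5 also bears one hydrogen and a carbon that carries a methyl group and an amino group. The partner is propene, with C1 as its central carbon: C1 bears H1 and the methyl group and is double-bonded to a methylene end.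

Which bonds change, and between which atoms? H1-C1 breaks and N5-C2 breaks. C2-C1 forms and N5-H1 forms. H1 passes from C1 to N5, and C2 with its two oxygens passes from N5 to C1.

What do the reacting atoms make at the saddle point? There C1, C2, N5 and H1 form a ring of four atoms.

What is new in the products? C1 now bears the carboxyl group in place of H1, and the acid that results is methacrylic acid. N5 now bears the former H1 in place of the carboxyl group: it has become an amino group with two hydrogens, and the other product is a diamine with both amino groups on one carbon.

On geometries from B3LYP-D3(BJ)/def2-SVP throughout: electronic energies in the gas phase, with barriers from the separated molecules.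

Between B3LYP/def2-SVP and B3LYP-D3(BJ)/def2-SVP this step's barrier moves by -6.2 kcal/mol: from 82.0 kcal/mol to 75.8 kcal/mol. Eight of ten of the 130 steps of its class computed alike show a move between -7.7 kcal/mol and -4.8 kcal/mol, with a median of -6.1 kcal/mol: this step lies inside that span. What carries over to a next step computed alike is the barrier at B3LYP/def2-SVP plus the class's median, with an allowance of 1.6 kcal/mol, as an estimate of the barrier at B3LYP-D3(BJ)/def2-SVP: of the steps counted, eight of ten or more bear that out. For this step the sum of 82.0 kcal/mol and the median is 75.9 kcal/mol; the barrier at B3LYP-D3(BJ)/def2-SVP is 75.8 kcal/mol, 0.1 kcal/mol away, within the allowance; without the median the distance is 6.2 kcal/mol. This step is one of the 130 steps counted.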